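Look at the reactant, `N#[C:5][O:6][C@H:8]1O[NH:9]1`, and read what sits around the reacting atoms. C8 is a ring carbon of a three-membered ring; its two ring partners are an oxygen and N9, and N9 bears a hydrogen. Outside the ring, C8 carries O6, and O6 is bonded to C5, the carbon of a cyano group. Now look at the product, `N#[C:5][NH:9]O[CH:8]=[O:6]`. The ring is gone. N9 keeps its hydrogen and its bond to the former ring oxygen, and it now holds the cyano carbon C5. C8 keeps that same ring oxygen and is drawn with a double bond to O6.

Which bonds have to change? Set the two drawings side by side. N9-C8 breaks, and C5-O6 breaks. N9-C5 forms. C8-O6 rises to a double bond. How many atoms take part? Four: N9, C8, O6 and C5, and at the transition state they make up a ring of four atoms. You can read the step as a cyano group handed over from O6 to N9, with the small ring opened in the same step.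

What would you guess from the drawings alone? A forecaster who saw only the structures reasoned that the lone pair on N9 would attack C5. It thought that C5 should accept the nitrogen readily because that carbon sits between the nitrile nitrogen and O6. The forecaster argued that this attack would trigger the ring opening, so it expected the new bond to be the further developed of the two nitrogen-carbon bonds in bond-order terms. The forecaster pictured both of these bonds stretched to the same length at the transition state. On the barrier, the forecaster reasoned that a cyclic exchange through so few atoms would be geometrically tight. It thought that the opening of the small ring and the electrophilic carbon should keep the cost below that of breaking the ring bond alone.

How long are the bonds at the saddle point? The calculation gives 1.45 Å for N9-C8 and 1.62 Å for C5-O6 and 1.59 Å for N9-C5 at the transition state. On the ring bond: the forecast of 1.80 Å for N9-C8 is 0.35 Å longer than the calculated value. On the new bond: the forecast of 1.80 Å for N9-C5 is 0.21 Å longer than the calculated value.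

How far has each bond come? A word on terms before the answer: by bond order is meant the Wiberg bond order in the IAO basis, by charge the IAO charge, at B3LYP-D3(BJ)/def2-SVP on the data set's geometries. The calculation gives a bond order of 0.86 for N9-C8 at the transition state and a bond order of 0.69 for N9-C5. As shares of the change: N9-C8 stands at 14% of its change in bond order, and N9-C5 stands at 58% of its change in bond order. On these two bonds: the blind forecast that N9-C5 would be further along than N9-C8 at the transition state holds: at the transition state, N9-C5 is further along than N9-C8. What about the bond from the cyano carbon to oxygen? For that one, C5-O6 stands at 45% of its change in bond order at the transition state, and at the transition state, N9-C8 is less advanced than C5-O6. The calculation puts it this way for the three: the three forming and breaking bonds have made 39% of their change in bond order on average at the transition state. Which side does the saddle point look like? By that measure, the transition state is early.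

Where does the charge sit in the ring of four atoms? The calculation gives a charge of 0.39 e on C8 at the transition state and a charge of -0.40 e on O6. The partner atoms show a charge of 0.23 e on C5 and a charge of -0.05 e on N9.

Now you are ready to ask about energies, and for those a convention is needed: the level is B3LYP-D3/TZVP in the gas phase and the energies are given in electronic energy, unless something else is named; a barrier is counted from the reactant as the data set optimised it on its own. The RGD1 data set gives the energies, at B3LYP-D3/TZVP; ours, on the set's geometries, are the bond orders and charges, at B3LYP-D3(BJ)/def2-SVP; the set assigned the saddle point to this reaction with a trained classifier, and it reports no path followed from it at a DFT level. The data set lists this step in the opposite direction: the side told here as the reactant is the one that it lists as the product, and the barrier told here is counted from the data set's own energies of the saddle point and of that side.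

How high is the climb? The calculation gives a barrier of 51.3 kcal/mol in electronic energy at B3LYP-D3/TZVP in the gas phase (above the reactant as the data set optimised it on its own). On that number: the blind forecast of 30.0 kcal/mol for the barrier in electronic energy at B3LYP-D3/TZVP in the gas phase (above the reactant as the data set optimised it on its own) lies 21.3 kcal/mol under the calculated value. How do the two sides compare? The calculation gives a -34.9 kcal/mol reaction energy in electronic energy at B3LYP-D3/TZVP in the gas phase (between the molecules of the two sides, each as the data set optimised it on its own). And the way back, from the open chain to the three-membered ring? For that direction the calculation gives an 86.2 kcal/mol reverse barrier in electronic energy at B3LYP-D3/TZVP in the gas phase (above the product as the data set optimised it on its own).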